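Every bond survives this step, and one drawing serves for the start and for the end alike; the atoms keep their partners and only the shape changes. Each shows a rotation around the bond between two aromatic rings, through the plane. You asked what such a turn costs, and the drawings tell us a good deal before any energy appears. A neural network potential named OrbMol v2 gave the energies and geometries. Let us take the molecules one at a time, and in each look first at the axis and then at the four atoms flanking it.

Here is case A: `c1[c:2]([O:3]C(=O)C)[c:6](-[c:1]2[cH:8]c(n[n:5]2-[c:4]2ccc(cc2)S(N)(=O)=O)C(F)(F)F)[cH:9]cc1`. A benzene ring is joined through C6-C1 to a five-membered ring holding two adjacent nitrogens, and that ring carries a trifluoromethyl group on its far side. Around C6-C1 of case A, C2 bears an ester oxygen, C9 bears a hydrogen, N5 bears an aryl ring and C8 bears a hydrogen. The oxygen on C2 continues into an acetyl group, and the ring on N5 holds a sulfonamide opposite C4.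

Next is case B: `[c:13]1(-[c:14]2c[nH]c3ccc(Cl)cc32)c(C(OC)=O)n([cH:11][c:12]1-[c:16]1[c:17]2c([nH][cH:10]1)ccc(Cl)c2)C`. Its core is a five-membered ring with a methylated nitrogen and a methyl ester, and C12 links that core to the five-membered part of a chloroindole. Next to the axis of case B, C13 bears an aryl ring, C11 bears a hydrogen, C17 belongs to a fused ring and C10 bears a hydrogen. The ring on C13 belongs to a second chloroindole, attached through C14.

Last is case C: `c1c(c[c:24](cc1)-[c:20]1[c:21](-[c:18]2[cH:25]cc(Cl)c[c:22]2OCc2ccccc2)[cH:23]ccc1)C(O)=O`. A central benzene ring holds its two aryl partners on adjacent carbons, C21 and C20, giving a chain of three benzene rings. The ring on C18 also carries chlorine and a benzyl ether, and the ring on C20 ends in a carboxylic acid. Around C21-C18 of case C, C23 bears a hydrogen, C20 bears an aryl ring, C25 bears a hydrogen and C22 bears an ether oxygen.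

How do the three barriers rank?

The measure is gas-phase electronic energy, from the starting minimum. The first climb gives a saddle point 10.3 kcal/mol above the start for case A. A single starting conformer stands behind each barrier. Now follow the flanking atoms as the rings come round. At the saddle point C2 of case A faces C8 and C9 faces N5. At the transition state the twist about C6-C1 of case A comes to 1°; it is about 50° before the turn and about 70° after the turn. At the saddle point, where C2 of case A meets C8, O3···H8 is down to 2.24 Å. Look beyond the axis as well. N5-C4 of case A turns as well on the way. Counted from the start, the final form of case A is 2.3 kcal/mol higher.

The indole turn comes next, with a climb of 2.3 kcal/mol to the saddle point for case B. Going through the plane brings C13 of case B past C10 and C11 past C17. The twist about C12-C16 of case B reads 2° at the saddle point, against about 45° before the turn and about 40° after the turn. On the edge where C13 of case B faces C10, the closest contact at the transition state is C14···H10 at 2.51 Å. The neighbouring chloroindole takes part too. A turn about C13-C14 of case B comes with the motion. End minus start of case B is 0.1 kcal/mol, too little to call one the lower.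

The third drawing gives a saddle point 15.6 kcal/mol above the start for case C. In the flat form of case C C20 lines up with C25, and C23 with C22. The twist about C21-C18 of case C is about 60° before the turn, 1° at the saddle point and about 65° after the turn. At the saddle point, where C20 of case C meets C25, C24···H25 is down to 2.10 Å. The acid-bearing ring joins in. C24-C20 of case C turns as well on the way. The second minimum of case C sits 1.5 kcal/mol above the first.

Now set the three side by side. The barriers rise in the order case B, case A, case C. Then look back at the drawings as wholes. The molecules differ in more than the groups beside the axis. The sulfonamide, the methyl ester and the acid all sit at a distance from their axes. A single transition state was located per molecule, and more may exist. One last word on where the energies come from. The potential approximates ωB97M-V/def2-TZVPD.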